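In `CC(C)C[C:1](=[CH2:5])[CH2:2][O:9][C:7](C)=[S:3]>>CC(C)C[C:1]([CH2:5][S:3][C:7](C)=[O:9])=[CH2:2]`, the bond to be made is S3-C5 and the bond to be broken is O9-C2. The step drawn here, read from left to right, is a [3,3] rearrangement of an O-allylic thiono compound to the S-allylic thiolo compound, drawn as one step. The reactant is built on a three-carbon allyl unit: C1 carries an isobutyl group and is joined by a double bond to the methylene end C5 and by a single bond to the methylene carbon C2. C2 is bonded to O9, and O9 to C7, which bears a methyl group and a double bond to sulfur, S3. On the heteroatom side, C7-O9 rises to a double bond and S3-C7 drops to a single bond. On the carbon side, C2-C1 rises to a double bond and C1-C5 drops to a single bond. In the product, C2 is the methylene end of the alkene, and C7 is a carbonyl carbon carrying sulfur and its methyl group. At the saddle point, S3, C7, O9, C2, C1 and C5 form a ring of six atoms, a chair. Every structure stays as optimised in the gas phase; a solvent model changes the energy alone; one level serves throughout, B3LYP-D3(BJ)/def2-SVP, and the energies are electronic; the zero of every barrier is the reactant at its lowest located minimum. From the gas phase to a conductor-like polarizable continuum model of acetonitrile this step's barrier goes from 30.3 kcal/mol to 28.2 kcal/mol; the shift with the change of medium is -2.1 kcal/mol. Among the steps counted for the class, 367 in all, the median shift of the barrier is -1.6 kcal/mol; eight of ten lie between -2.5 kcal/mol and -0.5 kcal/mol; this step, itself counted, lies within that span. With a further step of the class in view, take 1.6 kcal/mol off its barrier in the gas phase to estimate the one in the conductor-like model of acetonitrile, plus or minus 1.1 kcal/mol (so far does the span reach from its median); the margin is on the shift alone, not on how true the continuum model is; more than half of the median shift is margin here (1.1 kcal/mol of 1.6 kcal/mol): the direction carries to a further step, the size much less so. For the step at hand, 30.3 kcal/mol less 1.6 kcal/mol gives 28.7 kcal/mol, beside 28.2 kcal/mol computed in the conductor-like model of acetonitrile, and that leaves 0.5 kcal/mol, inside the margin; had nothing been taken off, 2.1 kcal/mol would lie between the two.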